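`[Pd+:4]<-1(<-[P:2](C)(C)c2c([P:6]1(C)C)cccc2)[CH2:5][CH2:3]c1ccccc1-c1c(c(C(=O)OCC)c(s1)N)C`

Next to Pd4 sit P2 and P6, each with methyl groups and joined across a benzene ring, and C5, a methylene leading to C3, which carries H3 and an aryl ring with a substituted thiophene at its ortho position. That is the place to start on your question: how far must this step climb? Here it is: `[Pd+:4]<-1(<-[P:2](C)(C)c2c([P:6]1(C)C)cccc2)[CH2:5][CH2:3]c1ccccc1-c1c(c(C(=O)OCC)c(s1)N)C>>[PdH+:4]<-1<-2(<-[P:6](C)(C)c3ccccc3[P:2]1(C)C)<-[CH:3](=[CH2:5]2)c1c(cccc1)-c1sc(c(c1C)C(OCC)=O)N`. What happens here is the loss of a beta hydrogen from a cationic palladium alkyl to the metal. In the drawing Pd4-H3 forms while C3-H3 breaks; C3 joins Pd4 as part of the bound alkene. It is not drawn, but at the start H3 and C3 are already held by Pd4, an agostic contact. In the starting complex Pd4 holds bis(dimethylphosphino)benzene. The complex is a cation with one charge, computed without a counterion. OrbMol v2 (a neural network potential) produced both energies and geometries.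

The forecaster, given a note on the starting form, the drawing and the kind of step but no number, reasoned that the start already lay far along the path. H3 leaned on Pd4, it thought, leaving C3-H3 stretched, and the step looked like a short slide of H3 to the metal with only a shallow climb. The electron-rich chelate seemed to help the transfer by feeding the metal's electrons into the C3-H3 antibonding orbital. Yet a hydride opposite P6 seemed poorly placed, and the agostic form kept a sturdy metal-alkyl bond, which pointed to a product a little uphill. The aryl group on C3 promised some help by conjugating with the alkene, partly offset by crowding from its thienyl neighbour, while the remote amino and ester groups seemed to count for little. A mildly uphill step suggested a somewhat late saddle point, with Pd4-H3 all but formed and C3-H3 largely broken.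

Now the calculation, beginning with the arrangement it followed. At the start C5 stands across Pd4 from P2, at the end the former H3 from P6, and no rearranged form was calculated. OrbMol v2 aims to copy ωB97M-V/def2-TZVPD, and a small network taught at that level on like steps corrected its electronic energies. The electronic energies include no zero-point energy, and a hydrogen moves in this step. The zero is the first minimum, with gas-phase electronic energy. The path crosses a saddle point 6.6 kcal/mol above the start. The path was followed from one starting conformer. The forecast of 6.0 kcal/mol for the barrier turned out 0.6 kcal/mol too low. Counted from the start, the final form is 3.9 kcal/mol higher. On end minus start the forecaster said 4.0 kcal/mol, which is 0.1 kcal/mol too high. One barrier of the step, forward or back, lies near the method's error.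

Watch the moving hydrogen first. C3-H3 is 1.18 Å in the starting form and 1.71 Å at the top of the barrier. The guess for C3-H3 at the saddle point, 1.52 Å, proved 0.19 Å too short. At the top of the barrier Pd4-H3 is 1.59 Å, in the final form 1.57 Å. On Pd4-H3 in the transition state the forecaster named 1.60 Å, which is 0.01 Å too long. The angle P2-Pd4-H3 goes from 96° at the top of the barrier to 81° in the final form. Now the carbons. In the starting form Pd4-C3 is 2.37 Å, at the top of the barrier 2.29 Å. Pd4-C5 reads 2.14 Å at the top of the barrier, against 2.03 Å in the starting form and 2.28 Å in the final form. C5-C3 is 1.50 Å in the starting form, 1.41 Å at the top of the barrier and 1.37 Å in the final form. Last, the chelate. Pd4-P2 moves from 2.36 Å in the starting form to 2.30 Å at the top of the barrier and to 2.25 Å in the final form. In the starting form Pd4-P6 is 2.24 Å, at the top of the barrier 2.32 Å, in the final form 2.36 Å. Only this one step of the cycle was calculated.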